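The bond that turns links ring to ring in every structure on this page, and all of these notes follow that bond. Each shows a rotation about the bond linking two aromatic rings, by way of the flat form. I am reading each drawing atom by atom, starting from the axis and working outward. The neural network potential OrbMol v2 gave both energies and geometries.

Molecule A, `[cH:8]1n(C)c(c2[nH]c(C(=O)NCC)[cH:4][c:5]2[c:2]1-[c:1]1[cH:3]c(cc[c:6]1[N:9]1c2c(CC1)cccc2C)S(=O)(=O)CC)=O`, turns about C2-C1. C2 sits in a pyridone ring with a methyl on its ring nitrogen, and that ring is fused to a pyrrole carrying an ethyl amide. C1 belongs to a benzene ring with an ethyl sulfone para to C6, and N9 is the ring nitrogen of an indoline bearing a methyl on its benzene ring. Of the four atoms beside the axis of molecule A, C5 belongs to a fused ring, C8 bears a hydrogen, C6 bears a nitrogen substituent and C3 bears a hydrogen.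

Molecule B, `c1c[nH]c2[c:16]1[c:17](-[c:10]1[c:11]([NH:14]CC3CC3)ccc(S(=O)(C)=O)[cH:12]1)[cH:15]n(c2=O)C`, turns about C10-C17. C17 sits in the same kind of fused pyridone and pyrrole pair, this time with the amide gone from the pyrrole. C10 belongs to a benzene ring with a methyl sulfone para to C11, and the nitrogen on C11 holds H14 and a cyclopropylmethyl group. Around C10-C17 of molecule B, C11 bears a nitrogen substituent, C12 bears a hydrogen, C16 belongs to a fused ring and C15 bears a hydrogen.

Molecule C, `C(C)(c1cccc(C(C)C)c1NC([NH:21][c:22]1nc2[c:24]([n:18]1-[c:19]1[cH:23]ccc[c:25]1Br)cccc2)=O)C`, turns about N18-C19, a nitrogen to carbon link. N18 is a benzimidazole nitrogen and C19 belongs to a benzene ring. C22 is the carbon between the ring nitrogens, and through N21 it carries a urea that ends in a phenyl ring with isopropyl groups on both sides of its attachment point. Next to the axis of molecule C, C22 bears a nitrogen substituent, C24 belongs to a fused ring, C25 bears a bromine and C23 bears a hydrogen.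

With all the drawings laid out, how do the barriers rank? The scale is gas-phase electronic energy, from the starting minimum. The numbers open with a saddle point 5.9 kcal/mol above the start for molecule A. One starting conformer of each molecule was followed. Now the geometry along that path. At the top of the barrier C5 of molecule A faces C3 and C8 faces C6. The angle between the two ring planes of molecule A goes from about 50° in the starting form to 1° at the top of the barrier and to about 45° in the final form. Where C5 of molecule A passes C3, the nearest approach is H4···H3 at 1.69 Å. C6-N9 of molecule A turns as well on the way. The end minus the start of molecule A comes to 0.8 kcal/mol, and the two count as level.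

Next on the page stands a 12.9 kcal/mol barrier for molecule B. At the top of the barrier C11 of molecule B faces C15 and C12 faces C16. The angle between the two ring planes of molecule B moves from about 55° through 10° at the top of the barrier to about 65°. At the top of the barrier, where C11 of molecule B meets C15, H14···H15 is down to 1.77 Å. The end minus the start of molecule B comes to 0.1 kcal/mol, and the two count as level.

The last entry is a climb of 31.5 kcal/mol to the saddle point for molecule C. At the top of the barrier C22 of molecule C faces C23 and C24 faces C25. The angle between the two ring planes of molecule C reads 13° at the top of the barrier, against about 75° in the starting form and about 65° in the final form. Where C22 of molecule C passes C23, the nearest approach is N21···H23 at 2.05 Å. The end minus the start of molecule C comes to 0.5 kcal/mol, and the two count as level.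

One saddle point was computed for each molecule, and more may exist. A note for the methods margin. The potential approximates ωB97M-V with def2-TZVPD. Now the ordering, read off the barriers above. From the lowest barrier to the highest the order is molecule A, molecule B, molecule C. Last line for my margin, on comparing across the set. These are different molecules, so a gap in barrier need not come from the axis alone.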